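Which bonds have to be made and broken, and between which named atoms, in `C[C:8]1=[CH:1]CCCC1=O.C[C:4](=[O:7])[O:2][OH:10]>>C[C@:8]12C(=O)CCC[C@H:1]1[O:10]2.C[C:4]([OH:7])=[O:2]`?

The step drawn here, read from left to right, is an epoxidation of an alkene by a peracid (the Prilezhaev reaction).

Start with the bonds. On the product side C8-O10, C1-O10 and H10-O7 are new, while O10-H10 and O10-O2 are gone.

Now take the left side one molecule at a time. `C[C:8]1=[CH:1]CCCC1=O` is a six-membered ring ketone. The double bond C8-C1 lies in that ring. C8 carries a methyl group and is joined directly to the ketone carbon, and C1 carries one hydrogen and a ring methylene. `C[C:4](=[O:7])[O:2][OH:10]` is peracetic acid: C4 carries a methyl group, a double bond to O7 and a single bond to O2, and the chain runs on from O2 to O10, which bears H10.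

On the right, `C[C@@:8]12[O:10][C@@H:1]1CCCC2=O` is an epoxide, with O10 bonded to both C8 and C1, and C8-C1 drops to a single bond. It is drawn with a defined configuration at C8 and at C1. O10 passes from O2 to these two carbons, and H10 passes from O10 to O7. The other product, `C[C:4](=[O:2])[OH:7]`, is acetic acid: C4-O7 drops to a single bond, and O2-C4 rises to a double bond.

By reaction energy is meant the difference between the separate, relaxed molecules of the two sides; electronic energies in the gas phase are used throughout; both levels are run on one set of geometries, from B3LYP-D3(BJ)/def2-SVP. This step's reaction energy is -51.3 kcal/mol at M06-2X/def2-TZVP and -48.6 kcal/mol at ωB97M-V/def2-TZVP: the reaction energy shifts by +2.7 kcal/mol. Over 503 counted steps of this class, shifts run from +2.5 kcal/mol to +3.8 kcal/mol in eight cases of ten, with a median of +3.1 kcal/mol; this step is among those counted and lies inside that span. For a further step of this class, the estimate of the reaction energy at ωB97M-V/def2-TZVP is the value at M06-2X/def2-TZVP plus 3.1 kcal/mol, give or take 0.7 kcal/mol (how far the span above reaches from its median); it is the shift's spread that the margin measures: how near either level comes to the true value is another matter. For this step the rule yields -51.3 kcal/mol plus 3.1 kcal/mol, that is -48.2 kcal/mol, against -48.6 kcal/mol at ωB97M-V/def2-TZVP; the difference, 0.4 kcal/mol, is inside the margin.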